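Let's start with what sits at the reacting atoms, and you have the whole step in front of you here: `N#C[C:8]1=[CH:1][CH:9]=[CH:3]C1.C[C:6](c1ncco1)=[S:4]>>C[C@:6]1(c2ncco2)[C@@H:3]2C[C@@:8](C#N)([CH:1]=[CH:9]2)[S:4]1`. The step drawn here, read from left to right, is a hetero-Diels-Alder reaction of a diene with a thiocarbonyl compound. What do you find on the left? One molecule is a cyclopentadiene, a five-membered carbon ring with its double bonds between C8 and C1 and between C9 and C3. What sits at the two ends of that diene? C8 carries the cyano group and C3 carries one hydrogen, and a methylene group links these two atoms to close the ring. And the partner? It is a thioketone: C6 is double-bonded to S4 and carries a methyl group and an oxazole ring, attached through the ring carbon between its nitrogen and its oxygen. What is new on the right? C3-C6 forms, joining the hydrogen-bearing end of the diene to the thiocarbonyl carbon, and C8-S4 forms, joining the cyano-bearing end to sulfur. What becomes of the double bonds you started with? C6-S4 drops to a single bond, C3-C9 drops to a single bond and C1-C8 drops to a single bond, while C9-C1 rises to a double bond. What kind of molecule do you have now? It is bicyclic: a six-membered ring of C6, C3, C9, C1, C8 and S4, with the methylene group bridging C3 and C8. The product as drawn has a defined configuration at C6, C3 and C8.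

Both levels are run on one set of geometries, from B3LYP-D3(BJ)/def2-SVP; reaction energies are differences between the separate, relaxed molecules of the two sides; the comparison is of electronic energies in the gas phase. This step's reaction energy is -19.0 kcal/mol at M06-2X/def2-TZVP and -23.2 kcal/mol at ωB97M-V/def2-TZVP: the reaction energy shifts by -4.2 kcal/mol. In this class, with 160 steps counted, the shift has its median at -2.8 kcal/mol; -4.3 kcal/mol to -1.4 kcal/mol holds eight of ten; this step is among those counted and lies inside that span. Given a further step of the class, the reaction energy at ωB97M-V/def2-TZVP is estimated as the one at M06-2X/def2-TZVP less 2.8 kcal/mol; 1.5 kcal/mol is the margin, that span's farthest reach from its median; that margin is on the change of level alone; a margin of more than half the median (1.5 kcal/mol on 2.8 kcal/mol) leaves the sign of the shift settled in eight cases of ten and its size open between -4.3 kcal/mol and -1.4 kcal/mol: what carries over is which way, not how far. On this step: -19.0 kcal/mol less 2.8 kcal/mol gives -21.8 kcal/mol, against -23.2 kcal/mol at ωB97M-V/def2-TZVP, a gap of 1.4 kcal/mol, inside the margin; if the 2.8 kcal/mol is left out, the gap comes to 4.2 kcal/mol.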